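Let us start with what is drawn. One partner is `[H]/N=[CH:9]\[CH3:7]`: C9 carries H9, is doubly bonded to a nitrogen that has its own hydrogen, and is singly bonded to C7, a methyl carbon from which H7 will leave. The other partner is `C[CH:5]=[CH2:8]`: C5 bears a methyl group and one hydrogen, and C8 is the terminal methylene end of the alkene.

Now the bookkeeping. We write the whole step as `[H]/N=[CH:9]\[CH3:7].C[CH:5]=[CH2:8]>>N=[C:9]=[CH2:7].C[CH2:5][CH3:8]`. Two hydrogens change hands. C9-H9 breaks and H9-C5 forms. C7-H7 breaks and H7-C8 forms. C7-C9 rises to a double bond, and C5-C8 drops to a single bond. What remains on one side is `[CH2:7]=[C:9]=N`, with C9 doubly bonded to both of its neighbours, and on the other side `C[CH2:5][CH3:8]`. At the saddle point the reacting atoms, C9, H9, C5, C8, H7 and C7, form a ring of six atoms.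

The saddle point and the minima on both sides are optimised at B3LYP-D3(BJ)/def2-SVP; every other level is a single point on those geometries. That leaves us with questions for the whiteboard. How high is the barrier for handing over two hydrogens in the same step? By how much does that number differ when we go from the level of the geometries to each of the other two?

Here is our convention for the whiteboard: energies are given in electronic energy at B3LYP-D3(BJ)/def2-SVP in the gas phase, unless something else is named, and a barrier is counted from the separated molecules.

We take the shifts and then the barriers, one level at a time. We begin with this: in electronic energy in the gas phase, the change from B3LYP-D3(BJ)/def2-SVP to M06-2X/def2-TZVP//B3LYP-D3(BJ)/def2-SVP raises the barrier, counted from the separated molecules, by 8.5 kcal/mol. Next to it we write that in electronic energy in the gas phase, the change from B3LYP-D3(BJ)/def2-SVP to ωB97M-V/def2-TZVP//B3LYP-D3(BJ)/def2-SVP raises the barrier, counted from the separated molecules, by 9.3 kcal/mol.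

Then the barriers themselves, in the same order of levels: the barrier in electronic energy above the separated molecules in the gas phase, always with the saddle point and the minima on both sides as optimised at B3LYP-D3(BJ)/def2-SVP, comes to 53.2 kcal/mol at B3LYP-D3(BJ)/def2-SVP, 61.7 kcal/mol at M06-2X/def2-TZVP and 62.5 kcal/mol at ωB97M-V/def2-TZVP.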